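Look at the left-hand partner, `Br[C:2]#[N+:4][O-:1]`, and see what sits on the reacting atoms. A bromine sits on C2, C2 is drawn with a triple bond to N4, and N4 carries O1; the formal plus stands on N4 and the formal minus on O1. Now the other partner, `c1cc([C:6]2=[CH:8]CCC2)ccn1`. Its double bond joins C6 and C8, and both atoms belong to one carbon ring. C6 bears a pyridine ring, attached through the carbon opposite the ring nitrogen, and C8 bears a hydrogen. You can write the whole step down: `Br[C:2]#[N+:4][O-:1].c1cc([C:6]2=[CH:8]CCC2)ccn1>>Br[C:2]1=[N:4][O:1][C@:6]2(c3ccncc3)CCC[C@H:8]12`.

The step drawn here, read from left to right, is a 1,3-dipolar cycloaddition of a nitrile oxide to an alkene.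

What does the drawing tell you? Two bonds form, C2-C8 and O1-C6, so a ring closes through C2, N4, O1, C6 and C8. C8-C6 drops to a single bond. Read the right-hand side, `Br[C:2]1=[N:4][O:1][C@:6]2(c3ccncc3)CCC[C@H:8]12`, and you find C2 with a double bond to N4, the bromine still on C2, and the pyridine ring still on C6, which now also holds O1.

The drawing stops there, and the rest comes from the calculation. For all that comes next, the level is B3LYP-D3(BJ)/def2-SVP in the gas phase, the energies are given in electronic energy and a barrier is counted from the complex of the two partners, unless something else is named. When you read about the bonds, by bond order is meant the Wiberg bond order in the IAO basis. The path runs in one stage.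

Where on the path does the transition state lie? 21% of the stretch of the path in which the bonds change lies before the transition state. At the transition state the two forming bonds stand, on average, at 20% of their change in bond order; under 40% counts as early and over 60% as late, so it is early; the per cent of the stretch measures something else, the place on the way.

How high does that saddle point stand, then? You are looking at a barrier that comes to 10.4 kcal/mol above the complex of the two partners, in electronic energy at B3LYP-D3(BJ)/def2-SVP in the gas phase. Beside it stands a barrier that comes to 13.8 kcal/mol above the complex of the two partners, in electronic energy at ωB97M-V/def2-TZVP//B3LYP-D3(BJ)/def2-SVP in the gas phase.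

Now fix your eyes on the two forming bonds, C2-C8 and O1-C6. Once 25% of the stretch of the path in which the bonds change lies behind, the electronic energy at B3LYP-D3(BJ)/def2-SVP in the gas phase has come to 10.3 kcal/mol above the complex of the two partners; C2-C8 measures 2.20 Å (bond order 0.31), O1-C6 measures 2.53 Å (0.16).

Do those two bonds change together or one after the other? Along the path C2-C8 changes before O1-C6. Bond by bond, C2-C8 has made half of its change by 35% of the stretch of the path in which the bonds change, and O1-C6 has made half of its change by 59% of that stretch.

Look again at C2-C8 and O1-C6. Once 98% of the stretch of the path in which the bonds change lies behind, the electronic energy at B3LYP-D3(BJ)/def2-SVP in the gas phase has come to 36.8 kcal/mol below the complex of the two partners; C2-C8 measures 1.53 Å (bond order 0.98), O1-C6 measures 1.62 Å (0.80). From the point at 98% of that stretch the energy has 7.2 kcal/mol yet to fall to the minimum at the product end of the path. For the step as a whole, you have a reaction energy of -44.0 kcal/mol between the minima at the two ends of the path, in electronic energy at B3LYP-D3(BJ)/def2-SVP in the gas phase. For steps of this kind the more reliable ωB97M-V/def2-TZVP puts the reaction energy about 10 kcal/mol lower than B3LYP-D3(BJ)/def2-SVP does, which would make it about -54 kcal/mol for this step.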